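The bonds to be made and broken are named by the atom labels of the reaction as drawn: `Clc1ccccc1[C@@H:9]1[CH:7]=[CH:11][CH2:5][CH:10]=[CH:6]1>>Clc1ccccc1-[c:9]1[cH:7][cH:11][cH:5][cH:10][cH:6]1.[H][H]`. The step drawn here, read from left to right, is a loss of dihydrogen from a cyclohexa-1,4-diene to an arene. H9-H5 is the one new bond, and it makes up the second product, dihydrogen. H9-C9 and C5-H5 are the two bonds that are gone. The reactant holds a six-membered carbon ring, with its atoms in the order C9, C7, C11, C5, C10, C6. C7-C11 and C10-C6 are the double bonds of that ring, and C9 and C5 each stand between them. C9 bears H9 and a chlorophenyl group, whose chlorine stands on the ring carbon next to the one bound to C9. C5 bears H5 and one further hydrogen. On the product side, the six-membered ring is a benzene ring, drawn with six like bonds. The organic product is a chlorobiphenyl: two benzene rings joined by one single bond, which runs from C9 to the chlorine-bearing ring. There C9 carries no hydrogen, and C5 carries one.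

Only the level of the energy changes: the geometries are those of B3LYP-D3(BJ)/def2-SVP; a reaction energy is the difference between the separate, relaxed molecules of the two sides; all energies are electronic energies in the gas phase. The reaction energy of this step is -3.3 kcal/mol at B3LYP-D3(BJ)/def2-SVP, -5.3 kcal/mol at B3LYP-D3(BJ)/def2-TZVP; the shift is -2.0 kcal/mol. For this class (117 counted steps), the shift has its median at -1.9 kcal/mol; -2.1 kcal/mol to -1.6 kcal/mol holds eight of ten; this step, one of those counted, lies inside that span. Given a further step of the class, the reaction energy at B3LYP-D3(BJ)/def2-TZVP is estimated as the one at B3LYP-D3(BJ)/def2-SVP less 1.9 kcal/mol; the margin is 0.3 kcal/mol (how far the span above reaches from its median); it is the shift's spread that the margin measures: how near either level comes to the true value is another matter. For this step the rule yields -3.3 kcal/mol less 1.9 kcal/mol, that is -5.2 kcal/mol; the value computed at B3LYP-D3(BJ)/def2-TZVP is -5.3 kcal/mol; the difference, 0.1 kcal/mol, is inside the margin.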